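In `O=[CH:7]C[C:6](O)=[O:9]` the carbon C7 bears the hydrogen H7 and a doubly bonded oxygen. One methylene group away stands C6, the carbon of the acid group, which carries a hydroxyl group and the doubly bonded O9. The second molecule is ammonia, `[NH3:1]`, with N1 and its hydrogen H1.

What has to change on the way to `O=[C:7](C[CH:6](O)[OH:9])[NH2:1]`? N1 ends up on C7, so C7-N1 forms and C7-H7 breaks. The former H7 is found on C6 in the product, which means that C6-H7 forms. Ammonia gives up H1: N1-H1 breaks and O9-H1 forms. C6-O9 drops to a single bond. The aldehyde carbon has become an amide carbon, and the acid carbon now holds two hydroxyl groups and a hydrogen.

How are these atoms arranged at the saddle point? There the reacting atoms N1, H1, O9, C6, H7 and C7 form a ring of six atoms. The saddle point and the minima on both sides were optimised at B3LYP-D3(BJ)/def2-SVP in the gas phase.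

How high is the barrier at the level of the geometries? One convention is needed before the number: barriers are counted from the separated molecules; unless something else is named they are given in electronic energy, in the gas phase, at B3LYP-D3(BJ)/def2-SVP. For this step the calculation finds a barrier in electronic energy above the separated molecules at B3LYP-D3(BJ)/def2-SVP in the gas phase that comes to 46.9 kcal/mol.

What does the same level give with its dispersion term left out? A single point on the same optimised structures yields a barrier in electronic energy above the separated molecules at B3LYP/def2-SVP//B3LYP-D3(BJ)/def2-SVP in the gas phase that comes to 51.9 kcal/mol. As for the term itself, at B3LYP-D3(BJ)/def2-SVP, in electronic energy, the D3(BJ) dispersion term lowers the barrier, counted from the separated molecules, by 5.0 kcal/mol.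

What does the remaining level, with another name in both of its parts, make of this saddle point? The single points there lead to a barrier in electronic energy above the separated molecules at M06-2X/def2-TZVP//B3LYP-D3(BJ)/def2-SVP in the gas phase that comes to 56.1 kcal/mol. Set against B3LYP-D3(BJ)/def2-SVP, M06-2X/def2-TZVP//B3LYP-D3(BJ)/def2-SVP raises the barrier, counted from the separated molecules, by 9.2 kcal/mol, both in electronic energy in the gas phase.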